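Question: for the step `C=C(N)[C:1]([CH2:2][C:6](C)=O)=[C:5]=C>>C=C(N)[C:1](=[CH2:2])[C:5](=C)[C:6](C)=O`, how high is the barrier, how long are the two changing bonds to C6 at the transition state, and where does that transition state stand between the two sides?

On seeing the structures, the forecaster thought of a shift of the acetyl group from one carbon to another across a bridging carbon. The drawn structures allow that reading to be checked atom by atom. In the reactant `C=C(N)[C:1]([CH2:2][C:6](C)=O)=[C:5]=C` the carbonyl carbon C6 is bonded to the methylene carbon C2, and C2 is bonded to C1. C1 carries a double bond to C5, and C5 carries a further double bond to a terminal methylene group. In the product `C=C(N)[C:1](=[CH2:2])[C:5](=C)[C:6](C)=O` C6 is bonded to C5. Between the two pictures C6-C2 breaks and C6-C5 forms, while C5-C1 drops to a single bond and C1-C2 rises to a double bond. The four reacting atoms C1, C2, C5 and C6 form a ring of four atoms at the transition state.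

The forecaster reasoned that an acyl group should migrate readily, since its carbonyl carbon could interact with both termini at once. It reasoned that the carbonyl oxygen and the carbonyl pi system would ease the four-centred arrangement. The barrier was therefore expected to be below that of a plain alkyl shift. The forecaster argued that a cost would remain, since the bond to the saturated carbon would have to be largely broken before the new bond was well formed. The forecaster judged C5 an attractive place for the acetyl group to attach, and it thought that the amino-substituted alkene next to C1 would help the attack there. The forecaster assumed that the product would be the more stable side, since a cumulated pair of double bonds would be traded for a conjugated array. From this it expected the breaking bond to be stretched only somewhat and the forming bond to be the longer of the two. The transition state was expected to be central.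

Now the calculation, geometry first. The saddle point shows C6-C2 at 1.97 Å and C6-C5 at 1.97 Å at the transition state. For what follows on bond orders, charges are IAO charges and bond orders are Wiberg bond orders in the IAO basis, at B3LYP-D3(BJ)/def2-SVP on the data set's geometries. The two bonds to C6 come out with a C6-C2 bond order of 0.47 at the transition state and a C6-C5 bond order of 0.43. The two bonds inside the carbon frame come out with a C5-C1 bond order of 1.28 and a C1-C2 bond order of 1.22. On how far the bonds have changed: on average the two forming and breaking bonds stand at 48% of their change in bond order. The charges found are 0.38 e on C6 and -0.38 e on C2.

Next the energies, with their convention: unless something else is named, an energy here is an electronic energy at B3LYP-D3/TZVP in the gas phase, and a barrier is counted from the reactant as the data set optimised it on its own. The RGD1 data set reports no path followed from this saddle point at a DFT level; it assigned the saddle point to this reaction with a trained classifier; the energies, at B3LYP-D3/TZVP, are the set's own, and the bond orders and charges are ours, at B3LYP-D3(BJ)/def2-SVP on the set's geometries. The data set lists this step in the opposite direction: the side told here as the reactant is the one that it lists as the product, and the barrier told here is counted from the data set's own energies of the saddle point and of that side. For the climb the calculation gives a barrier in electronic energy at B3LYP-D3/TZVP in the gas phase (above the reactant as the data set optimised it on its own) that comes to 64.5 kcal/mol. Between the two sides it gives a reaction energy of -9.0 kcal/mol in electronic energy at B3LYP-D3/TZVP in the gas phase (between the molecules of the two sides, each as the data set optimised it on its own). For the way back it gives a reverse barrier in electronic energy at B3LYP-D3/TZVP in the gas phase (above the product as the data set optimised it on its own) that comes to 73.5 kcal/mol.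

The verdicts come item by item. On the breaking bond: the blind forecast of 2.05 Å for C6-C2 at the transition state came out 0.08 Å too long, which counts as a hit. On the forming bond: the forecast of 2.20 Å for C6-C5 came out 0.23 Å too long. On the position of the transition state: the blind forecast that the transition state would be central holds: this is a central transition state. On the barrier: the blind forecast of 32.0 kcal/mol for the barrier in electronic energy at B3LYP-D3/TZVP in the gas phase (above the reactant as the data set optimised it on its own) came out 32.5 kcal/mol too low.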